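No bond joins the two molecules at the reactant end of the path. The step as drawn is `N#CC[C:7]#[N+:3][S-:4].C[C:8](C)=[N:6]C(F)(F)F>>C[C:8]1(C)[C:7](CC#N)=[N:3][S:4][N:6]1C(F)(F)F`. The step drawn here, read from left to right, is a 1,3-dipolar cycloaddition of a nitrile sulfide to an imine. This way round is computed here as a rival to the other one; whether partners of these two kinds take it in an experiment is not said here.

The first molecule, `N#CC[C:7]#[N+:3][S-:4]`, is an open chain. C7 carries a methylene group that bears a cyano group, and a triple bond joins C7 to N3. N3 has a positive formal charge, and the S4 bound to it has a negative formal charge. The second molecule, `C[C:8](C)=[N:6]C(F)(F)F`, holds a double bond between C8 and N6. Two methyl groups stand on C8, and a trifluoromethyl group stands on N6. Two bonds form: C7-C8 and S4-N6. They close a five-membered ring of C7, N3, S4, N6 and C8. C8-N6 drops to a single bond. C7-N3 is drawn as a triple bond on the left and as a double bond on the right. In the ring as drawn, S4 is bonded to N3 and N6, C8 keeps both methyl groups, C7 keeps the methylene group with its cyano group outside the ring, and N6 keeps the trifluoromethyl group. No formal charge remains. Two things stay open: how high the barrier is and where on the path the transition state lies.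

What follows is electronic energy at B3LYP-D3(BJ)/def2-SVP in the gas phase wherever nothing else is named, with each barrier counted from the complex of the two partners. Bond orders are Wiberg bond orders in the IAO basis. The two pairs of atoms to look at are C7 with C8 and S4 with N6: at 2% of the stretch of the path in which the bonds change the electronic energy at B3LYP-D3(BJ)/def2-SVP in the gas phase is 13.7 kcal/mol above the complex of the two partners, with C7-C8 at 2.62 Å (bond order 0.05), S4-N6 at 2.82 Å (0.05).

Where does the transition state lie? The transition state lies at 38% of the stretch of the path in which the bonds change. How far apart do C7 and C8, and S4 and N6, stand there? At 38% of the stretch of the path in which the bonds change the electronic energy at B3LYP-D3(BJ)/def2-SVP in the gas phase is 21.4 kcal/mol above the complex of the two partners, with C7-C8 at 2.11 Å (bond order 0.37), S4-N6 at 2.56 Å (0.26). How high is that state? The path has a barrier in electronic energy above the complex of the two partners at B3LYP-D3(BJ)/def2-SVP in the gas phase that comes to 21.4 kcal/mol. Right beside it stands a barrier in electronic energy above the complex of the two partners at ωB97M-V/def2-TZVP//B3LYP-D3(BJ)/def2-SVP in the gas phase that comes to 24.2 kcal/mol. How far have the bond changes come at that state? Judged by how far the bond changes have come at the transition state, 34% on average (under 40% early, over 60% late), the transition state is early; the per cent of the stretch says where it lies on the way, which is another measure. The path has a single stage.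

Then the eye returns to C7 and C8, and to S4 and N6: at 97% of the stretch of the path in which the bonds change the electronic energy at B3LYP-D3(BJ)/def2-SVP in the gas phase is 9.7 kcal/mol below the complex of the two partners, with C7-C8 at 1.56 Å (bond order 0.94), S4-N6 at 2.00 Å (0.80). At 97% of that stretch the path is not yet at its end: the energy there lies 8.7 kcal/mol above the minimum at the product end of the path. The whole path has a -18.4 kcal/mol reaction energy in electronic energy between the minima at the two ends of the path at B3LYP-D3(BJ)/def2-SVP in the gas phase. With the geometries unchanged, a better level, ωB97M-V/def2-TZVP, gives this step a reaction energy of -30.0 kcal/mol.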